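Notes on one step, groups first, read off `C[N-:8][N+:9]#[C:3]C(F)(F)F.C[C:6](CO)=[CH2:5]>>C[N:8]1[N:9]=[C:3](C(F)(F)F)[C@@:6](C)(CO)[CH2:5]1`. In the first partner C3 carries a trifluoromethyl group, N8 carries a methyl group, and N9 stands between them with no group of its own. N8 bears the formal negative charge and N9 the formal positive charge, and N9 is drawn with a triple bond to C3. The second partner is an alkene with two different ends: C5 is a methylene end with two hydrogens, and C6 holds a methyl group and a hydroxymethyl group. The hydroxyl oxygen sits one carbon away from C6, and none of the bonds that change touch it.

Now the pairing. The chain C3, N9, N8 has two ends, the alkene has two ends, and the drawn product joins C3 to C6 and N8 to C5. So C3-C6 and N8-C5 are the two bonds that form, both in this one step. C6-C5 drops to a single bond. C3-N9 is drawn triple on the left of the arrow and double on the right. The formal charges on N8 and N9 are gone from the drawn product.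

The product is a five-membered ring, running N8, N9, C3, C6, C5 and back to N8. C3 keeps its trifluoromethyl group and N8 keeps its methyl group. C6 now has four different neighbours, the methyl group, the hydroxymethyl group, C3 and C5, and the product is drawn with one configuration there. At the saddle point the reacting atoms form a ring of five atoms. How high does that saddle point stand?

Energies are electronic, at B3LYP-D3(BJ)/def2-SVP; the barrier is counted from the complex of the two partners; each number in a solvent rests on single points at the gas-phase geometries and is set against the gas phase; 0.5 kcal/mol or less counts as about the same. For this step the calculation finds a barrier of 9.7 kcal/mol in the gas phase. In the conductor-like model acetonitrile raises the barrier by 1.4 kcal/mol and toluene raises it by 0.8 kcal/mol. In SMD acetonitrile raises the barrier by 1.6 kcal/mol and toluene raises it by 1.0 kcal/mol. For each solvent the two continuum models, the conductor-like one and SMD, give barriers within 0.5 kcal/mol of each other. Charges are IAO charges. The labelled atoms are C3 with its trifluoromethyl group, N9, N8 with its methyl group, C6 with its methyl and hydroxymethyl groups, and the methylene carbon C5; at them C3-C6 and N8-C5 form, C6-C5 drops to a single bond, and C3-N9 is drawn triple on one side and double on the other. Signs aside, the labelled atoms bear 0.19 e less charge at the transition state than at the reactant end of the path. Take 100 steps computed alike whose labelled atoms bear over 0.10 e less charge, signs aside, at the transition state: acetonitrile in the conductor-like model lowers the barrier in 31 of them, leaves it about the same in 36 and raises it in 33; this step is among the 33 with the higher barrier; in SMD acetonitrile raises this step's barrier.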